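Student: When someone quotes "the barrier" for this step, which number do they mean?

Tutor: Let us begin with the drawing: `C[C:7]#[C:6][CH2:5][O:4][S@@:8](=O)c1cc(F)cc(F)c1>>C[C:7](=[C:6]=[CH2:5])[S:8](=O)(c1cc(F)cc(F)c1)=[O:4]`. On the left, S8 carries an aryl ring with two fluorine atoms, an oxo oxygen and O4. O4 links S8 to the methylene carbon C5, and C5 stands next to the alkyne carbon C6. The other alkyne carbon, C7, carries a methyl group. On the right, C7 carries that methyl group and S8 as well, C5 is a terminal methylene end, and S8 holds the aryl ring and two oxygens.

The step drawn here, read from left to right, is a [2,3] rearrangement of a propargyl sulfinate to an allenyl sulfone.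

C7-S8 forms and C5-O4 breaks. C6-C5 rises to a double bond, and O4-S8 rises to a double bond. C7-C6 is drawn triple on the left and double on the right. At the transition state the reacting atoms form a ring of five atoms.

Two questions are open now. How high does that saddle point stand above the reactant? And how many numbers can one saddle point carry, depending on the kind of energy we choose?

We need a convention before the first number: energies are given in electronic energy at ωB97M-V/def2-TZVP//B3LYP-D3(BJ)/def2-SVP in the gas phase and a barrier is counted from the reactant at its lowest located minimum, unless something else is named. On that footing the step has a barrier of 33.1 kcal/mol at ωB97M-V/def2-TZVP//B3LYP-D3(BJ)/def2-SVP in the gas phase, in electronic energy, above the reactant at its lowest located minimum.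

Now we climb the ladder of energies, one rung at a time. The first rung brings a barrier of 31.8 kcal/mol at ωB97M-V/def2-TZVP//B3LYP-D3(BJ)/def2-SVP in the gas phase, in electronic energy with zero-point energy, above the reactant at its lowest located minimum. Seen from the geometry level, the barrier, counted from the reactant at its lowest located minimum, falls by 1.3 kcal/mol when electronic energy with zero-point energy takes the place of electronic energy at B3LYP-D3(BJ)/def2-SVP in the gas phase.

The second rung brings a barrier of 31.4 kcal/mol at ωB97M-V/def2-TZVP//B3LYP-D3(BJ)/def2-SVP in the gas phase, in enthalpy, above the reactant at its lowest located minimum. On the third rung the step shows a barrier of 34.9 kcal/mol at ωB97M-V/def2-TZVP//B3LYP-D3(BJ)/def2-SVP in the gas phase, in free energy (harmonic, 1 atm), above the reactant at its lowest located minimum.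

The treatment of the low modes is the next rung. There the step has a barrier of 33.3 kcal/mol at ωB97M-V/def2-TZVP//B3LYP-D3(BJ)/def2-SVP in the gas phase, in free energy (low modes after Grimme, 1 atm), above the reactant at its lowest located minimum. From the geometry level again, the barrier, counted from the reactant at its lowest located minimum, moves by 0.2 kcal/mol when free energy (low modes after Grimme, 1 atm) takes the place of electronic energy at B3LYP-D3(BJ)/def2-SVP in the gas phase: the two values count as about the same.

One choice remains on the ladder. For a dissolved species, the standard state of a free energy is a fixed reference concentration at which that species is taken to stand. Under this reference the step shows a barrier of 34.9 kcal/mol at ωB97M-V/def2-TZVP//B3LYP-D3(BJ)/def2-SVP in the gas phase, in free energy (harmonic, 1 M), above the reactant at its lowest located minimum. With the low modes treated as on the previous rung, it has a barrier of 33.3 kcal/mol at ωB97M-V/def2-TZVP//B3LYP-D3(BJ)/def2-SVP in the gas phase, in free energy (low modes after Grimme, 1 M), above the reactant at its lowest located minimum.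

Where does the step lead? The path shows a -0.2 kcal/mol reaction energy at B3LYP-D3(BJ)/def2-SVP in the gas phase, in electronic energy, between the minima at the two ends of the path. The step ends with a -12.0 kcal/mol reaction energy at ωB97M-V/def2-TZVP//B3LYP-D3(BJ)/def2-SVP in the gas phase, in electronic energy, between the minima at the two ends of the path.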